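Start with the groups as you can read them off the drawing: on one side an amino group sits on a formyl carbon, and on the other a ketone carbonyl stands directly next to an amide carbonyl: `N[CH:9]=[O:6].C[C:5](=O)[C:8](N)=O>>C[C:5](=O)[O:6][CH:9](N)[C:8](N)=O`. The steps of one class all share one pattern of changing bonds between the same elements; in this step a carbon-carbon bond forms, a carbon-oxygen bond forms, a carbon-carbon bond breaks and a carbon-oxygen double bond becomes a single bond; the members are steps that start from two molecules, taken from a public data set and computed anew. In the steps of one class the same bonds change and the same ones share an atom; the members have at most 10 non-hydrogen atoms.

Which atom is which? C9 is the formyl carbon of formamide: it bears the amino group and a hydrogen, and O6 is its doubly bonded oxygen. In pyruvamide C5 is the ketone carbon, which also bears a methyl group, and C8 is the amide carbon, with an amino group and an oxygen of its own. Which bonds change between these four atoms? C5-C8, the bond that joins the two carbonyl carbons, breaks. C9-C8 forms, and C5-O6 forms. C9-O6 drops to a single bond. What shape do you get from the reacting atoms at the saddle point? C5, C8, C9 and O6 form a ring of four atoms there. What is new in the product? C5 now carries O6 as the singly bonded oxygen of an ester group, and O6 links that group to C9. C9 now bears C8, the amide carbon, along with its amino group and hydrogen.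

In this class two molecules meet at the saddle point; level, geometries and harmonic frequencies: B3LYP-D3(BJ)/def2-SVP; ideal gases, 298.15 K, 1 atm each; barriers count from the separated molecules. From electronic to Gibbs free energy a barrier adds three changes: zero-point energy, thermal enthalpy, and entropy times minus the temperature. The electronic barrier of this step, 51.7 kcal/mol, becomes 65.9 kcal/mol in free energy: the correction amounts to +14.2 kcal/mol. By itself the entropy term is +13.9 kcal/mol: two molecules that moved freely are one unit at the saddle point, and that motion is now vibration. 72 steps counted for the class: a median correction of +13.2 kcal/mol, four in five between +11.1 kcal/mol and +15.2 kcal/mol; this step's correction lies inside that range. An estimate for a further step of the class: its electronic barrier and 13.2 kcal/mol on top, give or take 2.1 kcal/mol; at least four counted steps in five bear that out. Applied here the rule yields 64.9 kcal/mol, the calculation 65.9 kcal/mol; that leaves 1.0 kcal/mol, which is inside the margin.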